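`C[N:5]1[C:8](=[O:1])[C:7](=O)[C:9](Cl)=[C:4]1c1cccc(F)c1`

Methyl on N5, chlorine on C9, a meta-fluorophenyl group on C4, and carbonyl oxygens on C8 (this one is O1) and on C7: these are the groups at the reacting atoms, as drawn in `C[N:5]1[C:8](=[O:1])[C:7](=O)[C:9](Cl)=[C:4]1c1cccc(F)c1>>C/[N:5]=[C:4](\c1cccc(F)c1)[C:9](Cl)=[C:7]=O.[C-:8]#[O+:1]`. The step drawn here, read from left to right, is a loss of carbon monoxide from a pyrrole-2,3-dione to an imidoylketene.

The reactant is a single neutral molecule with a five-membered ring made of N5, C8, C7, C9 and C4. C8 is an amide carbonyl carbon bonded to N5, and C7 is a ketone carbon directly bonded to C8. N5 has three carbon neighbours and no hydrogen. C9-C4 is the ring's carbon-carbon double bond.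

Two ring bonds break, N5-C8 and C8-C7, and both of them end at C8. The five-membered ring is gone, and C8 and O1 come away as one small molecule. C8-O1 is drawn double in the reactant and triple in carbon monoxide, `[C-:8]#[O+:1]`, with a formal negative charge on C8 and a formal positive charge on O1.

The other product is the open chain `C/[N:5]=[C:4](/[C:9](Cl)=[C:7]=O)c1cccc(F)c1`. In it, N5-C4 rises to a double bond, C9-C4 drops to a single bond, and C7-C9 rises to a double bond. N5 now has two neighbours, its methyl carbon and C4, which makes it an imine nitrogen. C7 also has two neighbours, C9 and its oxygen, with a double bond to each: this is the ketene unit.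

The two barriers told here count from the reactant at its lowest located minimum; in this class one molecule passes through the saddle point; all at B3LYP-D3(BJ)/def2-SVP, geometries and harmonic frequencies too, as an ideal gas at 298.15 K and 1 atm. To reach a free energy of activation the electronic barrier is corrected for zero-point energy, for thermal enthalpy and, through minus the temperature times its change, for entropy. This step's barrier goes from 50.4 kcal/mol in electronic energy to 45.0 kcal/mol in free energy: by -5.4 kcal/mol. 220 steps counted for the class: a median correction of -4.9 kcal/mol, four in five between -5.5 kcal/mol and -4.2 kcal/mol; this step's correction lies inside that range. An estimate for a further step of the class: its electronic barrier with 4.9 kcal/mol taken off, give or take 0.7 kcal/mol; at least four counted steps in five bear that out. The rule's answer for this step is 45.5 kcal/mol, the calculated barrier 45.0 kcal/mol; they part by 0.5 kcal/mol: inside the margin.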